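`C=C/[CH:8]=[N+:1](/C)[CH2-:2].C[Se][CH:6]=[CH2:4]`

The ring of atoms in which the bonds change has five members at the saddle point, C8, N1, C2, C4 and C6, and these are the labelled atoms of the reaction `C=C/[CH:8]=[N+:1](/C)[CH2-:2].C[Se][CH:6]=[CH2:4]>>C=C[C@H:8]1[N:1](C)[CH2:2][CH2:4][C@@H:6]1[Se]C`. As drawn, from left to right, this step is a 1,3-dipolar cycloaddition of an azomethine ylide to an alkene.

The ylide, `C=C/[CH:8]=[N+:1](\[CH2-:2])C`, supplies three atoms of that ring in a row: C8, N1 and C2. As drawn, it has a double bond between C8 and N1, a formal positive charge on N1 and a formal negative charge on C2. The alkene, `[CH2:4]=[CH:6][Se]C`, supplies the other two atoms, C6 and C4, joined by a double bond.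

Each reacting atom has its own surroundings. C8 carries one hydrogen and a vinyl group, and the double bond of that vinyl group stands unchanged in the product. N1 carries a methyl group. C2 is a methylene end with two hydrogens and no other substituent. On the alkene, C6 carries one hydrogen and a methylseleno group, with the selenium atom bound directly to C6, while C4 is a terminal methylene end.

Two bonds form. C8-C6 forms between the carbon bearing the vinyl group and the carbon bearing the methylseleno group. C2-C4 forms between the two methylene ends. In the same step, C8-N1 drops to a single bond and C6-C4 drops to a single bond. N1-C2 is drawn as a single bond on both sides of the arrow.

The product, `C=C[C@@H:8]1[C@@H:6]([Se]C)[CH2:4][CH2:2][N:1]1C`, is a neutral pyrrolidine, a five-membered ring of N1, C2, C4, C6 and C8 in which the formal charges of the ylide are gone. N1 is now a ring nitrogen that keeps its methyl group, and C2 and C4 are neighbouring methylene groups. C6 and C8 are neighbouring stereocentres, with the configurations as drawn. The vinyl group stands on the ring carbon next to N1, and the methylseleno group stands on the ring carbon next to C4. The shape at the saddle point is endo. Where on the path from the complex to the pyrrolidine does that saddle point lie?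

At B3LYP-D3(BJ)/def2-SVP in the gas phase: electronic energies, counted from the complex of the two partners; a bond's progress is the share made of its change in Wiberg bond order between the path's two ends. The barrier comes to 2.5 kcal/mol, the reaction energy to -53.9 kcal/mol. The saddle point in numbers: C8-C6 2.60 Å (bond order 0.20) and C2-C4 2.30 Å (bond order 0.32). At the saddle point the two forming bonds have come 22% of their way on the mean; its class, 258 steps computed alike, has a median of 27%, with eight of ten from 20% to 30%: this step lies inside that span. Cut in two at their median reaction energy, -43.0 kcal/mol, these steps stand so: the more downhill half has its saddle points at a median of 26%, the other half at 27%: within a point of each other: in this class the two halves do not part; this step is of the more downhill half. The 87 classes computed alike, cut in three by their median reaction energies: in the most downhill third (-107.9 kcal/mol to -31.5 kcal/mol) the classes' saddle points lie at a median of 27%, in the middle third at 39%, in the third at the uphill end (-9.5 kcal/mol to +39.7 kcal/mol) at 51%; this step's class, at -43.0 kcal/mol, is of the first third; for related steps textbooks know this direction, the more downhill the earlier the saddle point, as the Hammond postulate. Within 7 points of the median of this step's class: there lie eight of ten or more of its steps, and so much a next step of the class has to allow for. With the geometries unchanged, a better level, ωB97M-V/def2-TZVP, gives this step a reaction energy of -64.0 kcal/mol. At ωB97M-V/def2-TZVP the median reaction energy for this step's class would be about -52 kcal/mol in place of -43.0 kcal/mol.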